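Five atoms form the ring in which the bonds change at the saddle point of this step: `COC(=O)[C:6](C)=[N+:9]=[N-:5].C/[N:3]=[CH:2]/CC(F)F>>COC(=O)[C@:6]1(C)[N:9]=[N:5][N:3](C)[C@@H:2]1CC(F)F`. The step drawn here, read from left to right, is a 1,3-dipolar cycloaddition of a diazo compound to an imine. C6 is the diazo carbon and carries a methyl group and the ester group. N9 is bonded to C6, and N5 is the end nitrogen. On the other partner, C2 and N3 are the two atoms of the imine double bond; N3 carries a methyl group, and C2 a chain ending in two fluorines. Reading the two sides, C6-C2 forms and N5-N3 forms, so two new bonds close the ring of the product. C6-N9 and C2-N3 each drop to a single bond. The carbonyl group on C6 is s-trans at the saddle point.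

The saddle point and the minima on both sides were optimised at B3LYP-D3(BJ)/def2-SVP, and every other level here is a single point on those structures. What I want to know is plain. How high is the barrier at the level of the optimisation? What do the other levels give for this one saddle point, and how far apart do the numbers lie?

Unless something else is named, an energy here is an electronic energy at B3LYP-D3(BJ)/def2-SVP in the gas phase and a barrier is counted from the separated molecules. The optimisation level itself comes with a 17.2 kcal/mol barrier in electronic energy above the separated molecules at B3LYP-D3(BJ)/def2-SVP in the gas phase. The first single point on these structures yields a 21.7 kcal/mol barrier in electronic energy above the separated molecules at B3LYP-D3(BJ)/def2-TZVP//B3LYP-D3(BJ)/def2-SVP in the gas phase. With the same basis set, the next one comes to a 19.9 kcal/mol barrier in electronic energy above the separated molecules at PBE0-D3(BJ)/def2-TZVP//B3LYP-D3(BJ)/def2-SVP in the gas phase. A third single point, again on that basis set, returns a 20.7 kcal/mol barrier in electronic energy above the separated molecules at ωB97M-V/def2-TZVP//B3LYP-D3(BJ)/def2-SVP in the gas phase. The remaining one uses the basis set of the optimisation and arrives at a 19.3 kcal/mol barrier in electronic energy above the separated molecules at ωB97X-D/def2-SVP//B3LYP-D3(BJ)/def2-SVP in the gas phase.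

Now the two ends of the step, the separate starting molecules and the ring product. The optimisation level has a reaction energy of -20.6 kcal/mol in electronic energy between the separate, relaxed molecules of the two sides at B3LYP-D3(BJ)/def2-SVP in the gas phase. The first single point has a reaction energy of -10.9 kcal/mol in electronic energy between the separate, relaxed molecules of the two sides at B3LYP-D3(BJ)/def2-TZVP//B3LYP-D3(BJ)/def2-SVP in the gas phase. The next entry is a reaction energy of -20.6 kcal/mol in electronic energy between the separate, relaxed molecules of the two sides at PBE0-D3(BJ)/def2-TZVP//B3LYP-D3(BJ)/def2-SVP in the gas phase. After it comes a reaction energy of -22.0 kcal/mol in electronic energy between the separate, relaxed molecules of the two sides at ωB97M-V/def2-TZVP//B3LYP-D3(BJ)/def2-SVP in the gas phase. The remaining single point brings a reaction energy of -27.5 kcal/mol in electronic energy between the separate, relaxed molecules of the two sides at ωB97X-D/def2-SVP//B3LYP-D3(BJ)/def2-SVP in the gas phase.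

How far does each barrier sit from the one at the optimisation level? Take the levels in the same order. In electronic energy in the gas phase, the change from B3LYP-D3(BJ)/def2-SVP to B3LYP-D3(BJ)/def2-TZVP//B3LYP-D3(BJ)/def2-SVP raises the barrier, counted from the separated molecules, by 4.5 kcal/mol. Next, in electronic energy in the gas phase, the change from B3LYP-D3(BJ)/def2-SVP to PBE0-D3(BJ)/def2-TZVP//B3LYP-D3(BJ)/def2-SVP raises the barrier, counted from the separated molecules, by 2.7 kcal/mol. Then, in electronic energy in the gas phase, the change from B3LYP-D3(BJ)/def2-SVP to ωB97M-V/def2-TZVP//B3LYP-D3(BJ)/def2-SVP raises the barrier, counted from the separated molecules, by 3.5 kcal/mol. Finally, in electronic energy in the gas phase, the change from B3LYP-D3(BJ)/def2-SVP to ωB97X-D/def2-SVP//B3LYP-D3(BJ)/def2-SVP raises the barrier, counted from the separated molecules, by 2.1 kcal/mol.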